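Student: How high is the barrier of the step `C[Si](C)(C)[C:9]1=[CH:3][CH2:7][C:8](=O)[O:2][CH2:5]1>>C[Si](C)(C)[C:9]([CH:3]=[CH2:7])=[CH2:5].O=[C:8]=[O:2]`?

Tutor: Let us read the reactant atom by atom. It is a six-membered ring with one oxygen in it, O2, and that oxygen belongs to a cyclic ester group. C8 carries a doubly bonded oxygen outside the ring and is singly bonded to O2. On the other side of O2 stands C5, a methylene carbon attached to C9. C9 bears the trimethylsilyl group and shares the one double bond of the ring with C3, which carries a single hydrogen. C3 is joined to C7, another methylene carbon, and C7 closes the ring at C8. So each of the two methylene carbons links the ester group to an alkene carbon: C5 stands between O2 and C9, and C7 stands between C8 and C3. The trimethylsilyl group sits on C9, right next to C5.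

Now look at the other side of the arrow. There stand `O=[C:8]=[O:2]`, carbon dioxide, which holds C8, O2 and the outer oxygen of the ester group, and `[CH2:7]=[CH:3][C:9](=[CH2:5])[Si](C)(C)C`, the diene, which holds the four carbons C5, C9, C3 and C7 with the trimethylsilyl group still on C9. To get there, two ring bonds must go: C7-C8 breaks and C5-O2 breaks. No new bond joins atoms that were unbonded in the reactant. The other four changes are changes of order. C7-C3 rises to a double bond, and so does C9-C5, while C3-C9 drops to a single bond. O2-C8 rises to a double bond, and this completes the carbon dioxide. That is six bond changes in one step, and how much energy the step costs is a question for the calculation.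

No structure was relaxed in a solvent: each number there rests on single points at the gas-phase geometries and is set against the gas phase; energies are electronic, at B3LYP-D3(BJ)/def2-SVP, the barrier counted from the minimum at the reactant end of the path; 0.5 kcal/mol or less counts as about the same. For the step as drawn, the calculation finds a barrier of 40.3 kcal/mol in the gas phase. Acetonitrile lowers the barrier by 1.8 kcal/mol in the conductor-like model and lowers it by 1.1 kcal/mol in SMD. Toluene lowers the barrier by 0.9 kcal/mol in the conductor-like model and lowers it by 0.2 kcal/mol in SMD: the second counts as about the same as in the gas phase. In the conductor-like model the barrier comes out 0.9 kcal/mol lower in acetonitrile than in toluene. The charges are IAO charges. The labelled atoms are the ring atoms of the reactant as drawn, C9, C3, C7, C8, O2 and C5: at them C7-C8 and C5-O2 break, C7-C3, C9-C5 and O2-C8 rise to double bonds, and C3-C9 drops to a single bond. The labelled atoms bear about as much charge, whatever its sign, at the transition state as at the reactant end of the path. Of every 100 steps computed alike whose labelled atoms bear about as much charge, signs aside, at the transition state, acetonitrile in the conductor-like model lowers the barrier in 54, leaves it about the same in 33 and raises it in 13: this step is one of the 54 with the lower barrier; in SMD acetonitrile lowers this step's barrier.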